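`c1c2c(C(c3ccccc3)=O)[c:2](oc2ccc1)[CH:5]1[CH2:1][CH2:4][N:6]([CH2:8]c2ccccc2)[CH2:7][CH2:3]1`

The same on both sides of the step are the benzofuran, the benzoyl group on its furan ring, and the benzyl group on N6. The molecule is a benzofuran whose C2 is bonded to C5 of a benzylpiperidine, with the benzoyl group on the furan carbon next to C2:

`c1c2c(C(c3ccccc3)=O)[c:2](oc2ccc1)[CH:5]1[CH2:1][CH2:4][N:6]([CH2:8]c2ccccc2)[CH2:7][CH2:3]1`

No bond forms or breaks: this is a piperidine ring moving out of its chair. The moving part is the ring itself, C3-C7-N6-C4-C1-C5, with C5 bonded back to C3; the atoms to follow are N6, which holds C8, and C5, which holds C2. In the chair, C8 on N6 is axial and C2 on C5 is equatorial. Whether this chair is the lower of the two was not computed. The two minima are a chair and a twist-boat. Both geometries and energies come from OrbMol v2, a neural network potential.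

The forecaster began from the bare saturated ring, whose crest on the way out of the chair and whose twist-boat set the baseline. Putting N6 in place of a carbon looked like a slight help: the bonds to nitrogen were shorter, the torsions around C7-N6 and C4-N6 seemed softer, and nitrogen had no hydrogen to eclipse on a face, so both values were taken down a little. The forecaster then judged the start not to be the best chair, with C8 axial on N6 and suffering gauche contacts with the axial hydrogens on C1 and C3. Energies counted from that strained chair, and the twist-boat offered C8 a roomier, pseudo-equatorial-like place, so barrier and end energy were both marked down again. The large group on C5 was taken to stay pseudo-equatorial and to add little, since the aryl ring could rotate away from any crowding by the benzoyl group as the hydrogens on C1 and C3 swung past. Dispersion between the benzyl group and the ring was dismissed as minor. The forecaster thus settled on a barrier and a twist-boat energy a little under those of the bare ring.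

What does the ring pay to leave the chair? Energies are gas-phase electronic energy, counted from the starting minimum, unless noted. The calculation yields an 11.3 kcal/mol barrier in electronic energy. The path was traced from a single starting conformer. The forecast of 9.0 kcal/mol for the barrier in electronic energy lay 2.3 kcal/mol too low. The potential was trained to match ωB97M-V with def2-TZVPD. The same saddle point gives 11.6 kcal/mol as the free energy of activation at 298 K (low modes after Grimme).

Where does the end of the step lie? The second minimum sits 7.2 kcal/mol above the first in electronic energy. In free energy at 298 K, the end minus the start is 6.8 kcal/mol. The guess for the end minus the start in electronic energy, 4.0 kcal/mol, proved 3.2 kcal/mol too low. The profile also holds a barrier of 4.1 kcal/mol in electronic energy for the way back.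

How does the geometry of the ring travel along the path? In the chair the ring's puckering amplitude is 0.55 Å, at the transition state 0.55 Å, in the twist-boat 0.78 Å. And what happens at the nitrogen? The sum of the three bond angles at N6 goes from about 335° in the chair to 340° at the transition state and to about 335° in the twist-boat. Other ways out of this chair, and the other chair, were not computed.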